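`FC(F)(F)C(F)(F)[C:5](/[CH:4]=[CH:9]\[CH:3]=[CH2:2])=[O:7]`

On the carbonyl carbon C5 of this ketone sits a pentafluoroethyl group, and the same carbon carries an open chain of four carbons: `FC(F)(F)C(F)(F)[C:5](/[CH:4]=[CH:9]\[CH:3]=[CH2:2])=[O:7]>>FC(F)(F)C(F)(F)[C:5]1=[CH:4][CH:9]=[CH:3][CH2:2][O:7]1`. As drawn, from left to right, this step is a 6 pi electrocyclic ring closure. C5 bears no hydrogen: its three neighbours are O7, C4 and the pentafluoroethyl group. C4, C9 and C3 each carry one hydrogen, and C2 is a methylene end with two hydrogens. Reading along the chain from the oxygen, the reactant has three double bonds separated by single bonds: C5 to O7, C4 to C9, and C3 to C2. The double bond between C4 and C9 is drawn cis, with C5 and C3 on the same side of it. The two ends of this chain are O7 and C2, and these are the atoms that join. C2-O7 is the new bond, and it is the only one that forms. Along the old chain the double bonds all shift by one position. C2-C3 drops to a single bond, and C3-C9 rises to a double bond. C9-C4 drops to a single bond, and C4-C5 rises to a double bond. C5-O7 drops to a single bond. No bond breaks, and no hydrogen changes its place, so the product is an isomer of the ketone. What is new in the product is a six-membered ring of five carbons and one oxygen: O7 is now a ring oxygen with single bonds to C2 and C5, and C5 keeps the pentafluoroethyl group on its ring double bond. Counted from the reactant at its lowest located minimum: electronic energies, gas phase, geometries from B3LYP-D3(BJ)/def2-SVP throughout. This step's barrier is 20.6 kcal/mol at B3LYP-D3(BJ)/def2-SVP and 21.7 kcal/mol at ωB97M-V/def2-TZVP: it moves by +1.1 kcal/mol. Eight of ten of the 171 steps of its class computed alike show a move between +1.0 kcal/mol and +3.1 kcal/mol, with a median of +1.8 kcal/mol: this step lies inside that span. The barrier at B3LYP-D3(BJ)/def2-SVP with the class's median added came within 1.3 kcal/mol of the barrier at ωB97M-V/def2-TZVP in eight of ten or more of these steps: allow for as much on a next step of the class. On this step itself 20.6 kcal/mol with the median added gives 22.4 kcal/mol, 0.7 kcal/mol from the 21.7 kcal/mol at ωB97M-V/def2-TZVP: within that allowance.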